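`C1CC1[N+:8](=[CH2:6])[O-:3].N#CC[CH:4]=[CH2:1]`

Bonds that change in this step: C6-C4 forms and O3-C1 forms. That joins the methylene carbon C6 of `C1CC1[N+:8](=[CH2:6])[O-:3]` to the substituted alkene carbon C4 of `N#CC[CH:4]=[CH2:1]`, and the oxide oxygen O3 to the terminal alkene carbon C1. Alongside that, C6-N8 drops to a single bond and C4-C1 drops to a single bond. N8 keeps its cyclopropyl group throughout, and C4 keeps the methylene arm that carries the cyano group. What comes out is `N#CC[C@@H:4]1[CH2:6][N:8](C2CC2)[O:3][CH2:1]1`, a saturated ring with N8 and O3 as neighbours.

Whole step for reference: `C1CC1[N+:8](=[CH2:6])[O-:3].N#CC[CH:4]=[CH2:1]>>N#CC[C@@H:4]1[CH2:6][N:8](C2CC2)[O:3][CH2:1]1`. At the saddle point the reacting atoms form a ring of five atoms, C6, N8, O3, C1 and C4, and the approach is endo. Formal charges in the starting material: plus on N8, minus on O3; both are gone in the product as drawn.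

Note to self on how the numbers were made. The saddle point and the minima on both sides were optimised once, and every other level is a single point on those structures. Convention for everything below: the level is B3LYP-D3(BJ)/def2-SVP in the gas phase and the energies are given in electronic energy, unless something else is named; a barrier is counted from the separated molecules.

Questions I want answered. How high is the barrier at the level that gave the structures? What do the other levels give for the same saddle point? By how much does each of them differ from the starting level, and in which direction?

Barriers, taking one family of levels and then the next: keeping the structures of the saddle point and of the minima on both sides as B3LYP-D3(BJ)/def2-SVP gave them, the barrier in electronic energy above the separated molecules in the gas phase is 7.3 kcal/mol at B3LYP-D3(BJ)/def2-SVP, 6.4 kcal/mol at B3LYP-D3(BJ)/6-31G(d), 11.8 kcal/mol at B3LYP-D3(BJ)/def2-TZVP, 10.9 kcal/mol at M06-2X/6-311+G(d,p), 13.0 kcal/mol at M06-2X/def2-TZVP and 8.9 kcal/mol at ωB97X-D/def2-SVP.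

Reaction energies get their own paragraph. The geometry's own level has a reaction energy of -30.3 kcal/mol in electronic energy between the separate, relaxed molecules of the two sides at B3LYP-D3(BJ)/def2-SVP in the gas phase. With the triple-zeta set there is a reaction energy of -24.3 kcal/mol in electronic energy between the separate, relaxed molecules of the two sides at B3LYP-D3(BJ)/def2-TZVP//B3LYP-D3(BJ)/def2-SVP in the gas phase. The second family contributes a reaction energy of -34.6 kcal/mol in electronic energy between the separate, relaxed molecules of the two sides at M06-2X/6-311+G(d,p)//B3LYP-D3(BJ)/def2-SVP in the gas phase.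

Now the shifts against the geometry's own level, same order of levels as above. To start, in electronic energy in the gas phase, the change from B3LYP-D3(BJ)/def2-SVP to B3LYP-D3(BJ)/6-31G(d)//B3LYP-D3(BJ)/def2-SVP moves the barrier, counted from the separated molecules, by 0.9 kcal/mol, which counts as about the same. Next, in electronic energy in the gas phase, the change from B3LYP-D3(BJ)/def2-SVP to B3LYP-D3(BJ)/def2-TZVP//B3LYP-D3(BJ)/def2-SVP raises the barrier, counted from the separated molecules, by 4.6 kcal/mol. Then in electronic energy in the gas phase, the change from B3LYP-D3(BJ)/def2-SVP to M06-2X/6-311+G(d,p)//B3LYP-D3(BJ)/def2-SVP raises the barrier, counted from the separated molecules, by 3.7 kcal/mol. For its partner, in electronic energy in the gas phase, the change from B3LYP-D3(BJ)/def2-SVP to M06-2X/def2-TZVP//B3LYP-D3(BJ)/def2-SVP raises the barrier, counted from the separated molecules, by 5.7 kcal/mol. Finally, in electronic energy in the gas phase, the change from B3LYP-D3(BJ)/def2-SVP to ωB97X-D/def2-SVP//B3LYP-D3(BJ)/def2-SVP raises the barrier, counted from the separated molecules, by 1.6 kcal/mol.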